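`C[C:4]1=[CH:1]C[CH:3]=[CH:9]1.FC(F)(F)[CH:6]=[O:7]>>C[C:4]1=[CH:9][C@@H:3]2C[C@H:1]1[C@@H:6](C(F)(F)F)[O:7]2`

`Cl[C:4]1=[CH:1]C[CH:3]=[CH:9]1.FC(F)(F)[CH:6]=[O:7]>>FC(F)(F)[C@@H:6]1[C@@H:1]2C[C@@H:3]([CH:9]=[C:4]2Cl)[O:7]1`

As drawn, from left to right, either reaction is a hetero-Diels-Alder reaction of a diene with a heterodienophile.

Both reactions share one heterodienophile, trifluoroacetaldehyde, and one carbon skeleton in the diene. That diene is a cyclopentadiene: a five-membered carbon ring with double bonds C1-C4 and C9-C3, a single bond C4-C9 between them, and a methylene carbon linking the diene termini C1 and C3. The aldehyde carries a trifluoromethyl group and a hydrogen on C6, which is double-bonded to O7. In both the methyl member and the chloro member, C1-C6 and C3-O7 form as new bonds, and no bond breaks as drawn. C1-C4 drops to a single bond, C9-C3 drops to a single bond, C6-O7 drops to a single bond, and C4-C9 rises to a double bond. The one group that differs sits on C4: a methyl group in the methyl member, a chlorine atom in the chloro member. C4 is an inner carbon of the diene; it forms no new bond to the aldehyde, and it is bonded directly to C1, which does. Each product is a bridged bicyclic ether. A six-membered ring runs through C1, C6, O7, C3, C9 and C4, the methylene carbon spans C1 and C3, C6 keeps the trifluoromethyl group, and C4 keeps its methyl group or chlorine atom.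

Two barriers that lie 1.0 kcal/mol or less apart count as too close to call; all barriers here are electronic energies in the gas phase; both members' barriers are counted from the separated molecules; the energies at both levels rest on the geometries optimised at B3LYP-D3(BJ)/def2-SVP. Each member's transition state is the exo one; the endo paths are not compared here.

The methyl member comes to a barrier of 5.6 kcal/mol at B3LYP-D3(BJ)/def2-SVP, the chloro member to one of 6.2 kcal/mol, a gap of 0.6 kcal/mol: too close to call.

At ωB97M-V/def2-TZVP the calculation gives 10.3 kcal/mol for the methyl member and 11.4 kcal/mol for the chloro member: the two lie 1.1 kcal/mol apart, and the methyl member has the lower barrier.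

From B3LYP-D3(BJ)/def2-SVP to ωB97M-V/def2-TZVP the methyl member's barrier moves by +4.7 kcal/mol and the chloro member's by +5.2 kcal/mol; the chloro member's barrier less the methyl member's makes a gap of +0.6 kcal/mol before the change and of +1.1 kcal/mol after, a move of 0.5 kcal/mol.

Among 509 counted pairs that 516 reactions of the class form, a single barrier moves by a median of 5.1 kcal/mol, the gap of a pair by a median of 0.5 kcal/mol, signs left aside; eight of ten gaps keep within 0.9 kcal/mol; among the 357 pairs with a called gap at B3LYP-D3(BJ)/def2-SVP the order is the same at ωB97M-V/def2-TZVP for 331, the other way round for 1 and too close to call for 25; this pair is one of those counted.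

For a further pair of this class, the estimate of the gap at ωB97M-V/def2-TZVP is the gap at B3LYP-D3(BJ)/def2-SVP, to within 0.9 kcal/mol in eight cases of ten; a barrier by itself moves by 5.1 kcal/mol in the median, at least twice as far as a gap (0.5 kcal/mol); these numbers are on the change of level alone, not on how true either level is.

Here the gap moves by 0.5 kcal/mol and so lies within the 0.9 kcal/mol that eight of ten keep; the order of the two is too close to call at B3LYP-D3(BJ)/def2-SVP and called at ωB97M-V/def2-TZVP, with the methyl member the lower.

How often such an estimate holds was counted on some computed cases of the class; for further cases it may hold less often.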